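I read the drawing and commit to what it shows. The shared partner is `FC(F)[CH2:7][OH:8]`. C7 carries O8, H7, a second hydrogen and a difluoromethyl group. O8 carries H8. The ketone of the propyl member is `CCCC[C:6](C)=[O:3]`. Its C6 carries O3, a methyl group and a methylene with the propyl group on it. The ketone of the trifluoromethoxy member is `C[C:6](COC(F)(F)F)=[O:3]`. Its C6 carries O3, a methyl group and a methylene with the trifluoromethoxy group on it. That is the one change. It sits on the methylene next to C6, and no drawn bond changes at that methylene.

Now the step as drawn: `FC(F)[CH2:7][OH:8].CCCC[C:6](C)=[O:3]>>FC(F)[CH:7]=[O:8].CCCC[C@H:6](C)[OH:3]`. H7 goes from C7 to C6. H8 goes from O8 to O3. H7-C6 and H8-O3 form. H7-C7 and O8-H8 break. C7-O8 rises to a double bond and C6-O3 drops to a single bond. The trifluoromethoxy member does the same with its own ketone.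

The forecaster reasoned that the shift of H7 from C7 to C6 would be the costly part. It reasoned that the shared partner would cancel out. The forecaster thought the plain butyl chain would make C6 a somewhat poorer hydride acceptor. The forecaster argued that the trifluoromethoxy group would withdraw through the single methylene and make C6 more electrophilic. That withdrawal should also make O3 a slightly weaker base, but the forecaster judged that effect minor. The forecaster expected the trifluoromethoxy member to have the lower barrier, and it guessed a size for the gap.

Unless something else is named, an energy here is an electronic energy at ωB97M-V/def2-TZVP on geometries from B3LYP-D3(BJ)/def2-SVP in the gas phase and a barrier is counted from the separated molecules. The blind forecast that the trifluoromethoxy member would have the lower barrier holds: the barrier in electronic energy above the separated molecules at ωB97M-V/def2-TZVP//B3LYP-D3(BJ)/def2-SVP in the gas phase for the trifluoromethoxy member, 33.0 kcal/mol, is lower than that for the propyl member, 35.0 kcal/mol. I set the two barriers side by side. The barrier in electronic energy above the separated molecules at ωB97M-V/def2-TZVP//B3LYP-D3(BJ)/def2-SVP in the gas phase of the propyl member lies 2.0 kcal/mol above that of the trifluoromethoxy member. On the size of that gap, the blind forecast of 2.5 kcal/mol for the gap by which the trifluoromethoxy member would lie below the other, both barriers taken in electronic energy above the separated molecules at ωB97M-V/def2-TZVP//B3LYP-D3(BJ)/def2-SVP in the gas phase, came out 0.5 kcal/mol too large, which counts as a hit.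

Now I stand at each transition state. By bond order is meant the Wiberg bond order in the IAO basis, at B3LYP-D3(BJ)/def2-SVP. I write down the four distances for each member. The propyl member has H7-C6 at 1.36 Å and H8-O3 at 1.11 Å and H7-C7 at 1.32 Å and O8-H8 at 1.30 Å at the transition state of the propyl member. The trifluoromethoxy member has H7-C6 at 1.36 Å and H8-O3 at 1.13 Å and H7-C7 at 1.33 Å and O8-H8 at 1.26 Å at the transition state of the trifluoromethoxy member.

The change sits next to C6. My next question is H7-C6, then the other bonds in turn. The two members are about the same in the H7-C6 distance, the H8-O3 distance, the H7-C7 distance, the share of its change in bond order that H7-C6 has made, the share of its change in bond order that H8-O3 has made, the share of its change in bond order that H7-C7 has made and the share of its change in bond order that O8-H8 has made, all at the transition state. That leaves the distance of O8-H8 on the shared partner. O8-H8 at the transition state of the propyl member, 1.30 Å, is longer than that bond at the transition state of the trifluoromethoxy member, 1.26 Å.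

I look inside each member at H7. H7-C7 and H7-C6 are about equally far along at the transition state of the propyl member, and H7-C7 and H7-C6 are about equally far along at the transition state of the trifluoromethoxy member. I do the same at H8. H8-O3 and O8-H8 are about equally far along at the transition state of the propyl member, and at the transition state of the trifluoromethoxy member, H8-O3 and O8-H8 are about equally far along. Where on the path do the two saddle points stand? The transition state is central in both members.

Where does the step end? The reaction energy in electronic energy between the separate, relaxed molecules of the two sides at ωB97M-V/def2-TZVP//B3LYP-D3(BJ)/def2-SVP in the gas phase for the propyl member, 13.4 kcal/mol, is higher than that for the trifluoromethoxy member, 8.4 kcal/mol.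

I close with the barriers once more. The barrier in electronic energy above the separated molecules at B3LYP-D3(BJ)/def2-SVP in the gas phase for the trifluoromethoxy member, 23.0 kcal/mol, is lower than that for the propyl member, 25.1 kcal/mol.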